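`CO[C:5]1=[C:9](c2ccco2)[C@H:2]2CC[C@@H:6]1[C:7]2=[O:1]>>CO[C:5]1=[CH:6]CC[CH:2]=[C:9]1c1ccco1.[C-:7]#[O+:1]`

`CO[C:5]1=[C:9](C=O)[C@H:2]2CC[C@@H:6]1[C:7]2=[O:1]>>CO[C:5]1=[CH:6]CC[CH:2]=[C:9]1C=O.[C-:7]#[O+:1]`

As drawn, from left to right, either reaction is a cheletropic loss of carbon monoxide from a cyclic ketone to a diene.

The single change between the two structures is the group on C9: a 2-furyl group, attached through a ring carbon, in the 2-furyl member, and a formyl group, attached through its carbonyl carbon, in the formyl member. Apart from that group, the two reactants are identical. Each is a bicyclic ketone: a six-membered carbocycle with a one-carbon carbonyl bridge across it. The bridgeheads C2 and C6 each bear one hydrogen. On one side, two methylene groups link them; on the other, they are linked through C9 and C5, which share a carbon-carbon double bond. C5 carries a methoxy group and is bonded to C6, while C9 is bonded to C2. The bridge carbon C7 bears the carbonyl oxygen O1. In both reactions, two bonds break, C2-C7 and C6-C7, and no bond forms between atoms that were unbonded. Within the ring, C2-C9 rises to a double bond, C5-C6 rises to a double bond, and C9-C5 drops to a single bond; outside it, C7-O1 rises to a triple bond. The varied group therefore sits on an atom that keeps all its neighbours and stands next to C2, an atom whose bond to C7 breaks. C7 and O1 depart as carbon monoxide. The other product is a cyclohexadiene with the methoxy group on C5 and the 2-furyl or formyl group on C9.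

No lower barrier is named where the two lie within 1.0 kcal/mol; the zero of both barriers is the reactant at its lowest located minimum; the kind of energy and the medium stay the same throughout: electronic energy, in the gas phase; each structure is the one optimised at B3LYP-D3(BJ)/def2-SVP, whatever the level of its energy. For the 2-furyl member the barrier at B3LYP-D3(BJ)/def2-SVP is 34.2 kcal/mol, for the formyl member it is 35.2 kcal/mol, a gap of 1.0 kcal/mol: too close to call. At ωB97M-V/def2-TZVP one finds a barrier of 38.0 kcal/mol for the 2-furyl member and of 36.8 kcal/mol for the formyl member; between the two lies a gap of 1.2 kcal/mol, the formyl member being the lower. The barriers move by +3.8 kcal/mol for the 2-furyl member and by +1.6 kcal/mol for the formyl member between B3LYP-D3(BJ)/def2-SVP and ωB97M-V/def2-TZVP; the gap between the two, counted as the formyl member's barrier less the 2-furyl member's, changes from +1.0 kcal/mol to -1.2 kcal/mol, by 2.2 kcal/mol. Among 320 counted pairs that 264 reactions of the class form, barriers move by 2.5 kcal/mol in the median, gaps by 0.4 kcal/mol, each taken without its sign; in eight of ten pairs the gap moves by 0.8 kcal/mol at most; where the gap is called at B3LYP-D3(BJ)/def2-SVP, in 131 pairs, the order holds at ωB97M-V/def2-TZVP in 107, turns in none and is too close to call in 24; the count takes in this pair too. Where a further pair of the class comes in, what the gap is at B3LYP-D3(BJ)/def2-SVP serves as the estimate at ωB97M-V/def2-TZVP, and eight of ten stay within 0.8 kcal/mol of that; a barrier by itself moves by 2.5 kcal/mol in the median, at least twice as far as a gap (0.4 kcal/mol); how true either level is lies outside these numbers. With 2.2 kcal/mol, the move of this pair's gap lies beyond the allowance of 0.8 kcal/mol; too close to call at B3LYP-D3(BJ)/def2-SVP, the pair's order is called at ωB97M-V/def2-TZVP: the formyl member has the lower barrier.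

How often such an estimate holds was counted on some computed cases of the class; for further cases it may hold less often.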